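Bonds to make in `CCC(C)=[C:4]=[O:5].CO[C:1](C)=[C:2]=O>>CC/C(C)=[C:4]1/[O:5][C:2](=O)[C@:1]1(C)OC`: C1-C4 and C2-O5. The breaking happens inside two double bonds: C1-C2 drops to a single bond, and C4-O5 drops to a single bond.

I fix the atoms next. In `CO[C:1](C)=[C:2]=O`, C1 carries a methyl group and a methoxy group. C2 is the central ketene carbon, double-bonded to C1 and to its own oxygen. In `CCC(C)=[C:4]=[O:5]`, C4 is the central ketene carbon and O5 is its oxygen. The carbon on the other side of C4 carries a methyl group and an ethyl group. Good, the labels are settled.

Now the drawn end, `CC/C(C)=[C:4]1/[O:5][C:2](=O)[C@:1]1(C)OC`. The product as drawn holds a four-membered ring. I walk round it: C1, C4, O5, C2, and back to C1. C4 keeps a double bond outside the ring, to the carbon with the methyl and ethyl groups. C2 keeps its carbonyl oxygen. C1 still carries its methyl and methoxy groups.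

The step drawn here, read from left to right, is a [2+2] cycloaddition of two ketenes to a 4-alkylidene beta-lactone (the diketene type).

I write down what is open. Where on the path does the transition state lie? How high is the barrier? Which new bond has come further at the transition state? Do the bonds change in one stage or in two? I take these as the path brings them.

I need my conventions settled now. Barriers are counted from the complex of the two partners; unless something else is named they are given in electronic energy, in the gas phase, at B3LYP-D3(BJ)/def2-SVP. The bond orders are of Wiberg's kind, in the IAO basis.

On the climb I watch two pairs of atoms, C1 with C4 and C2 with O5. 25% into the stretch of the path in which the bonds change, the electronic energy at B3LYP-D3(BJ)/def2-SVP in the gas phase stands at 19.2 kcal/mol above the complex of the two partners; C1-C4 is 2.19 Å long (bond order 0.25), C2-O5 is 2.26 Å long (0.13).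

Next I look for the top of the climb. The transition state lies at 29% of the stretch of the path in which the bonds change. Judged by how far the bond changes have come, the transition state is early.

How high is that top? The calculation gives a 19.5 kcal/mol barrier in electronic energy above the complex of the two partners at B3LYP-D3(BJ)/def2-SVP in the gas phase. Beside it stands a 20.4 kcal/mol barrier in electronic energy above the complex of the two partners at ωB97M-V/def2-TZVP//B3LYP-D3(BJ)/def2-SVP in the gas phase.

I stay at the saddle point and compare the two new bonds. At the transition state, C2-O5 is less advanced than C1-C4.

Now I take each new bond on its own across the stretch. C1-C4 is half changed at 40% of the stretch of the path in which the bonds change. C2-O5 is half changed at 55% of that stretch.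

And the number of stages? Along the path the bonds change in one stage.

On the far side of the saddle point I read the same two pairs of atoms again. 97% into the stretch of the path in which the bonds change, the electronic energy at B3LYP-D3(BJ)/def2-SVP in the gas phase stands at 23.7 kcal/mol below the complex of the two partners; C1-C4 is 1.55 Å long (bond order 0.90), C2-O5 is 1.41 Å long (0.94). At 97% of that stretch the path is not yet at its end: the energy there lies 13.3 kcal/mol above the minimum at the product end of the path. The calculation gives a reaction energy of -37.0 kcal/mol in electronic energy between the minima at the two ends of the path at B3LYP-D3(BJ)/def2-SVP in the gas phase.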